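On seeing the structures, the forecaster thought of a cycloaddition in which the five-membered ring lends four carbon atoms and the nitroso group lends its two atoms. The whole change reads `Br[c:1]1[cH:2][cH:9]o[cH:7]1.C[N:3]=[O:6]>>C[N:3]1[C@@H:7]2O[C@@H:9]([CH:2]=[C:1]2Br)[O:6]1`. The ring compound is `Br[c:1]1[cH:2][cH:9]o[cH:7]1`, a five-membered ring with one oxygen atom and a bromine atom on C1. The other molecule is `C[N:3]=[O:6]`, in which N3 bears a methyl group and is doubly bonded to O6. C7 and C9 are the two ring carbons next to the ring oxygen. C7-N3 forms and C9-O6 forms, so a new six-membered ring is drawn in the product `C[N:3]1[O:6][C@@H:9]2[CH:2]=[C:1](Br)[C@H:7]1O2`, bridged by the former ring oxygen. In the drawn product C1-C2 rises to a double bond, whereas C7-C1 drops to a single bond and C2-C9 drops to a single bond. N3-O6 drops to a single bond as well. For naming, partner A is `Br[c:1]1[cH:2][cH:9]o[cH:7]1`, which bears C1, C2, C7 and C9, and partner B is `C[N:3]=[O:6]`, which bears N3 and O6.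

The forecaster reasoned that the ring would have to give up its cyclic stabilisation, and it thought that this cost should push the barrier up. The forecaster judged the nitroso group to be a reactive and polarised partner, so that the two new bonds should not close to the same extent. Nitrogen was thought to be the softer end, which would engage its carbon early. Oxygen was expected to keep its electrons close, and its bond should therefore still be long at the saddle point. The forecaster argued that bromine next to C7 would draw electron density out of the ring, which should add something to the barrier. The forecaster assumed that a meeting of two molecules would also cost freedom of motion. The forecaster concluded that these costs, set against an intrinsically easy kind of addition, would leave a barrier of middling height. A carbon-nitrogen bond already tight and a carbon-oxygen bond still open should, to the forecaster, average out to a central transition state.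

The calculation locates an exo saddle point in which the reacting atoms form a ring of six atoms, and the path runs in one stage. The geometry comes first, starting at the nitrogen end. The optimised saddle point has C7-N3 measuring 1.68 Å at the transition state, against C7-N3 measuring 1.48 Å at the product end of the path. The blind forecast of 2.05 Å for C7-N3 at the transition state came out 0.37 Å too long. At the oxygen end the same structure shows C9-O6 measuring 2.31 Å, and the path finishes with C9-O6 measuring 1.44 Å at the product end of the path. For this distance, the blind forecast of 2.35 Å for C9-O6 at the transition state came out 0.04 Å too long, which counts as a hit.

Lengths alone do not tell how far each bond has come, and bond orders are the next thing to ask for. As a convention, the bond orders are of Wiberg's kind, in the IAO basis and the charges are IAO charges, at B3LYP-D3(BJ)/def2-SVP. In these terms C7-N3 has made 71% of its change in bond order at the transition state, while C9-O6 has made 32% of its change in bond order. Within the ring framework the analysis assigns a C1-C2 bond order of 1.57 and a C7-C1 bond order of 1.12. The nitroso unit keeps an N3-O6 bond order of 1.35. Averaging over both ends, the two forming bonds have made 51% of their change in bond order on average. On the position of the saddle point along the path, the blind forecast that the transition state would be central holds: the transition state is central.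

Electrons also move between the two molecules: partner A has given up 0.26 e of charge at the transition state.

What remains is the height of the saddle point. Throughout, energies are given in free energy (harmonic, 1 atm) at PBE0-D3(BJ)/def2-SVP//B3LYP-D3(BJ)/def2-SVP in the gas phase, unless something else is named, and a barrier is counted from the separated molecules. The electronic part can be split into the cost of bending each molecule and what the bent molecules get back from each other. Here the electronic distortion energy of partner A at B3LYP-D3(BJ)/def2-SVP in the gas phase, 25.3 kcal/mol, is larger than that of partner B, 6.2 kcal/mol. Set against these costs is an electronic interaction energy of -16.9 kcal/mol between the two distorted partners at the transition state at B3LYP-D3(BJ)/def2-SVP in the gas phase. The choice of functional and basis set matters too: on the geometries optimised at B3LYP-D3(BJ)/def2-SVP, the saddle point's and those of the minima on both sides, the barrier in free energy (harmonic, 1 atm) above the separated molecules in the gas phase comes to 29.4 kcal/mol at B3LYP-D3(BJ)/def2-SVP, 37.6 kcal/mol at M06-2X/def2-TZVP, 30.2 kcal/mol at PBE0-D3(BJ)/def2-TZVP, 34.4 kcal/mol at ωB97X-D/def2-SVP and 27.4 kcal/mol at PBE0-D3(BJ)/def2-SVP. The blind forecast of 26.0 kcal/mol for the barrier in free energy (harmonic, 1 atm) above the separated molecules at PBE0-D3(BJ)/def2-SVP//B3LYP-D3(BJ)/def2-SVP in the gas phase came out 1.4 kcal/mol too low, which counts as a hit.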